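How high is the barrier when these two partners join into a ring, and how far does that height differ from one set of surroundings to another?

Start with the drawing: `[CH:2]#[N+:5][CH2-:8].C/[CH:4]=[CH:6]/[N+](=O)[O-]>>C[C@H:4]1[CH:2]=[N:5][CH2:8][C@@H:6]1[N+](=O)[O-]`. On the left stands a chain of three heavy atoms, C2, N5 and C8. C2 is a terminal carbon with one hydrogen, joined to N5 by a triple bond. N5 carries a formal positive charge and bears no hydrogen, and C8 is a methylene end with a formal negative charge. Hydrogen is all that the two ends of this chain carry. The second partner is an alkene with the double bond C4-C6. C4 bears a methyl group and one hydrogen, C6 bears the nitro group and one hydrogen, and the two groups stand trans across the double bond as drawn.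

Now look at what the ends of the chain can reach. C2 joins C4 and C8 joins C6, so a ring closes through C2, N5, C8, C6 and C4: five atoms. The methyl group then stands on the ring carbon next to C2, and the nitro group on the ring carbon next to C8. Each of these two carbons is a stereocentre in the product as drawn. The ring holds one carbon-nitrogen double bond, between C2 and N5, and no ring atom bears a formal charge; the formal charges that remain stand inside the nitro group. All of this is one step, with one saddle point between the complex of the two partners and the ring. How high does that saddle point stand, and how does its height vary?

No structure was relaxed in a solvent: each number there rests on single points at the gas-phase geometries and is set against the gas phase; energies are electronic, at B3LYP-D3(BJ)/def2-SVP, the barrier counted from the complex of the two partners; 0.5 kcal/mol or less counts as about the same. For this step the calculation finds a barrier of 4.7 kcal/mol in the gas phase. The chain offers its two ends, C2 and C8, to the alkene, and N5 stays between them. With the conductor-like model, acetonitrile lowers the barrier by 2.7 kcal/mol; toluene lowers it by 1.3 kcal/mol. With SMD, acetonitrile lowers the barrier by 2.1 kcal/mol; toluene lowers it by 1.0 kcal/mol. The two continuum models part most for acetonitrile: SMD gives a barrier 0.6 kcal/mol higher than the conductor-like model. The nitro group stands on C6, one of the two alkene carbons that takes a new bond. Charges are IAO charges. The labelled atoms are C2, N5 and C8 of the chain and C4 and C6 of the alkene; at them C2-C4 and C8-C6 form and C4-C6 drops to a single bond. At the transition state the labelled atoms bear 0.15 e less charge, signs aside, than at the reactant end of the path. Take 100 steps computed alike whose labelled atoms bear over 0.10 e less charge, signs aside, at the transition state: acetonitrile in the conductor-like model lowers the barrier in 31 of them, leaves it about the same in 36 and raises it in 33; this step is among the 31 with the lower barrier; in SMD acetonitrile lowers this step's barrier.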